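How does this diazo compound join the nitrile, bond by bond?

Let us take it slowly, and start from what the drawing alone tells us. Take the nitrile, `COC(=O)[C:1]#[N:5]`: C1 carries the ester group and is joined to N5 by a triple bond. Now the other molecule, `[CH2:4]=[N+:2]=[N-:7]`: C4 is a methylene end, bonded to N2, which carries the positive formal charge, and N7 at the far end carries the negative one. The two end up as `COC(=O)[C:1]1=[N:5][N:7]=[N:2][CH2:4]1`, a five-membered ring. The ester group still stands on C1, and C4 is now a ring methylene.

The step drawn here, read from left to right, is a 1,3-dipolar cycloaddition of a diazo compound to a nitrile.

Read the drawing atom by atom and you can list what has to change. Two bonds form: C4-C1 and N7-N5. C4-N2 drops to a single bond. C1-N5 is drawn triple on the left and double on the right. The drawing stops there: it names the bonds, and the path between the two sides is what your question is really after.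

Two conventions come ahead of the numbers. Barriers are counted from the complex of the two partners; unless something else is named they are given in electronic energy, in the gas phase, at B3LYP-D3(BJ)/def2-SVP. By bond order is meant the Wiberg bond order in the IAO basis, by charge the IAO charge.

Now walk along the path from the reactant end, with your eye on the two new bonds, C4-C1 and N7-N5. 3% into the stretch of the path in which the bonds change, the electronic energy at B3LYP-D3(BJ)/def2-SVP in the gas phase stands at 8.3 kcal/mol above the complex of the two partners; C4-C1 is 2.55 Å long (bond order 0.09), N7-N5 is 2.72 Å long (0.04).

How high is the climb? The climb comes out as a barrier of 15.1 kcal/mol in electronic energy above the complex of the two partners at B3LYP-D3(BJ)/def2-SVP in the gas phase. Beside that stands a barrier of 17.8 kcal/mol in electronic energy above the complex of the two partners at ωB97M-V/def2-TZVP//B3LYP-D3(BJ)/def2-SVP in the gas phase.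

Where does the transition state lie? The transition state lies at 36% of the stretch of the path in which the bonds change.

And do C4-C1 and N7-N5 change together or one after the other? Along the path C4-C1 changes before N7-N5. Follow each bond on its own: C4-C1 reaches half of its change at 40% of the stretch of the path in which the bonds change, and N7-N5 reaches half of its change at 62% of that stretch. Along the path the bonds change in one stage.

Which of the two new bonds has come further at the transition state? At the transition state, N7-N5 is less advanced than C4-C1.

Look once more at C4-C1 and N7-N5, now on the descent. 97% into the stretch of the path in which the bonds change, the electronic energy at B3LYP-D3(BJ)/def2-SVP in the gas phase stands at 7.9 kcal/mol below the complex of the two partners; C4-C1 is 1.51 Å long (bond order 0.98), N7-N5 is 1.59 Å long (0.91). At 97% of that stretch the path is not yet at its end: the energy there lies 4.0 kcal/mol above the minimum at the product end of the path. The calculation assigns the step a -11.9 kcal/mol reaction energy in electronic energy between the minima at the two ends of the path at B3LYP-D3(BJ)/def2-SVP in the gas phase.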